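`Cl[C:4]#[CH:2].C1CO[BH:3]O1`

C2-B3, C4-H3 and B3-H3 are the bonds to be made and broken in `Cl[C:4]#[CH:2].C1CO[BH:3]O1>>Cl/[CH:4]=[CH:2]/[B:3]1OCCO1`. The step drawn here, read from left to right, is a hydroboration of an alkyne by a free monomeric borane, boron and hydrogen adding to one side over four centres.

What are the two molecules? One is a two-carbon alkyne: C4 bears a chlorine atom, C2 bears a hydrogen atom, and a triple bond joins them. The other is a borane whose boron, B3, stands in a five-membered ring, bonded to two ring oxygen atoms and to the hydrogen H3.

Which bonds change, and between which atoms? C2-B3 forms, joining the hydrogen-bearing carbon to boron. C4-H3 forms, placing H3 on the chlorine-bearing carbon. B3-H3 breaks.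

What is new in the product? C2 and C4 are joined by a double bond, drawn with chlorine and boron on opposite sides; C2 now bears boron and hydrogen, C4 chlorine and hydrogen.

In this class two molecules meet at the saddle point; its barriers here are measured from the separated molecules, at B3LYP-D3(BJ)/def2-SVP, gas phase, on that level's own geometries and harmonic frequencies. At absolute zero the vibrations still hold energy, the zero-point energy; its change up to the saddle point corrects the electronic barrier. With zero-point energy the barrier of this step reads 32.7 kcal/mol, in electronic energy 33.0 kcal/mol: they differ by the correction, -0.3 kcal/mol. 76 of this class's steps give a median correction of +1.8 kcal/mol; their middle four fifths span +0.1 kcal/mol to +2.2 kcal/mol; the step told here lies under that range. With only the electronic barrier of a further step in hand: add 1.8 kcal/mol, keep 1.7 kcal/mol as margin; at least four of five counted steps lay inside. 33.0 kcal/mol plus 1.8 kcal/mol makes 34.8 kcal/mol; computed: 32.7 kcal/mol; the gap, 2.1 kcal/mol, lies outside the margin.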